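Shown `CCOC(=O)/N=c1/sc([S@:4]([CH2:3][CH:8]=[CH2:2])=[O:5])cn1-c1cccc(C(F)(F)F)c1>>C(OC(=O)/N=c1/sc([S:4][O:5][CH2:2][CH:8]=[CH2:3])cn1-c1cccc(c1)C(F)(F)F)C`, the forecaster pictured O5 attacking the terminal alkene carbon C2 as C3-S4 breaks.

Read off the drawing, S4 in the reactant carries O5, the allyl chain through C3, and a carbon of a five-membered ring. That ring holds one sulfur and one nitrogen. The ring nitrogen bears an aryl group with a trifluoromethyl group. The ring carbon between the ring sulfur and the ring nitrogen carries an exocyclic imine nitrogen, capped by an ethoxycarbonyl group. In the product, O5 is bonded to both S4 and C2. C2-O5 forms and C3-S4 breaks; S4-O5 and C2-C8 each drop to a single bond, and C8-C3 becomes a double bond.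

As drawn, the step is a [2,3]-sigmatropic shift of an allyl sulfoxide.

The forecaster judged the step to be uphill because a fairly strong sulfur-oxygen linkage would give way to a weak sulfenate arrangement. It expected the new carbon-oxygen bond to pay back part of that cost. From this the forecaster inferred substantial carbon-sulfur cleavage at the transition state. The forecaster reasoned that the heteroaryl ring could spread out negative charge developing on the sulfenate sulfur. That help should come mainly through the carbamate-like acceptor. It thought the ring nitrogen and ring sulfur would donate electron density against that effect. The net result should be a small lowering of the barrier next to a simple aryl case. The forecaster reasoned that the large radius of sulfur would stretch C3-S4 clearly. C2-O5 should remain long at the saddle point.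

A neural network potential named OrbMol v2 yielded the geometries and energies. Values are gas-phase electronic energy, measured from the starting minimum.

How high is the step? The calculation arrives at a barrier that comes to 23.8 kcal/mol. The blind guess of 21.0 kcal/mol for the barrier lies 2.8 kcal/mol under the calculated value. One starting conformer underlies the barrier.

The Wiberg bond orders were computed with GFN2-xTB. The two bonds drawn as forming and breaking come out with a bond order of 0.36 for C2-O5 at the saddle point and a bond order of 0.33 for C3-S4. Among the bonds that stay in place, the calculation shows a bond order of 1.59 for S4-O5, a bond order of 1.52 for C8-C3 and a bond order of 1.42 for C2-C8.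

Now the distances. For the bond that breaks, the optimised structures carry a C3-S4 distance of 1.84 Å at the start of the path and a C3-S4 distance of 2.43 Å at the saddle point. The guess of 2.40 Å for C3-S4 is 0.03 Å shorter than the calculated value. The bond that forms comes next, and the computed geometries give a C2-O5 separation of 1.44 Å at the product end of the path and a C2-O5 distance of 1.99 Å at the saddle point. The forecast of 2.12 Å for C2-O5 is 0.13 Å longer than the calculated value. The potential was trained to match ωB97M-V with def2-TZVPD. To agree with DFT on similar steps, the energy of the saddle point was lowered by three tenths of a kcal/mol.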